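The bonds to make and break can be read straight from the drawing: `C[Si](C)(C)CC[S:2][O:8][CH2:3][C:1]#[CH:7]>>C[Si](C)(C)CC[S@:2]([CH:7]=[C:1]=[CH2:3])=[O:8]`. C7-S2 is a new bond. C3-O8 breaks. As drawn, from left to right, this step is a [2,3]-sigmatropic rearrangement of a propargylic sulfenate to an allenyl sulfoxide. The reactant is an open-chain sulfenate ester. Its sulfur, S2, carries two groups: O8 and a two-carbon chain that ends in a trimethylsilyl group. O8 is bonded to C3, a methylene carbon, and C3 is bonded to C1, one end of a carbon-carbon triple bond whose other end, C7, bears one hydrogen. The product is an open-chain allenyl sulfoxide. S2 has three partners on this side: the silyl-bearing chain, O8 and C7. O8 has no carbon partner here, and O8-S2 rises to a double bond. C7, C1 and C3 make up the allene: C7 bears S2 and one hydrogen, C1 carries no hydrogen, and C3 is a methylene end. C1-C3, a single bond in the reactant, rises to a double bond. C7-C1 is drawn triple in the reactant and double in the product. S2 is a stereocentre in the product, drawn with one configuration.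

Each reaction energy is taken between the reactant and the product, each at its lowest located minimum; the energies are electronic, in the gas phase; both levels are run on one set of geometries, from B3LYP-D3(BJ)/def2-SVP. The reaction energy of this step is 2.4 kcal/mol at B3LYP-D3(BJ)/def2-SVP, -5.3 kcal/mol at ωB97M-V/def2-TZVP: the reaction energy shifts by -7.7 kcal/mol; the two levels give the reaction energy opposite signs. Among the 89 steps counted for this class, the same change of level shifts the reaction energy by -7.8 kcal/mol in the median, by -9.2 kcal/mol to -6.7 kcal/mol in eight of ten; this step, one of those counted, lies inside that span. With a further step of this class in hand, the estimate of the reaction energy at ωB97M-V/def2-TZVP is the value at B3LYP-D3(BJ)/def2-SVP less 7.8 kcal/mol; 1.4 kcal/mol is the margin, that span's farthest reach from its median; it is the shift's spread that the margin measures: how near either level comes to the true value is another matter. For this step the rule yields 2.4 kcal/mol less 7.8 kcal/mol, that is -5.4 kcal/mol, against -5.3 kcal/mol at ωB97M-V/def2-TZVP; the two values lie 0.1 kcal/mol apart, inside the margin.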